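`C[C@@:2]1(C2OCCO2)[CH2:8][CH:4]=[N:9]1>>C/[C:2](C1OCCO1)=[N:9]\[CH:4]=[CH2:8]`

`C[C@@:2]1(c2ccncc2)[CH2:8][CH:4]=[N:9]1>>C/[C:2](c1ccncc1)=[N:9]\[CH:4]=[CH2:8]`

Each of the two reactions drawn here, read from left to right, is a four-electron ring opening of a 1-azetine.

The single change between the two structures is the group on C2. The 1,3-dioxolan-2-yl member carries there a saturated five-membered ring with two oxygen atoms, joined through the carbon that stands between those oxygens; the 4-pyridyl member carries a six-membered pyridine ring, joined through the ring carbon opposite its nitrogen. The rest of the drawing is common to both. Each reactant is a four-membered ring of C2, C8, C4 and N9, with a methyl group and the varied group on C2, a methylene at C8, and a double bond between C4 and N9. In both reactions C8-C2 breaks, and between atoms that are unjoined in the reactant no bond forms. C8-C4 rises to a double bond, N9-C2 rises to a double bond, and C4-N9 drops to a single bond. The varied group sits directly on C2, an atom that loses its bond to C8. Each product is an open chain in which a vinyl group, made of C8 and C4, stands on N9, and N9 is doubly bonded to C2, which keeps the methyl group and the varied group.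

The numbers compared are barriers at B3LYP-D3(BJ)/def2-SVP in the gas phase; which barrier is the lower is said only for gaps over 1.0 kcal/mol; both members' barriers are counted from the reactant at its lowest located minimum; the geometries come from B3LYP-D3(BJ)/def2-SVP for both kinds of energy, the harmonic frequencies from the same level; for the free energies every molecule counts as an ideal gas at 1 atm and 298.15 K. In electronic energy one finds a barrier of 37.4 kcal/mol for the 1,3-dioxolan-2-yl member and of 31.6 kcal/mol for the 4-pyridyl member; between the two lies a gap of 5.8 kcal/mol, the 4-pyridyl member being the lower. In free energy the barrier is 35.6 kcal/mol for the 1,3-dioxolan-2-yl member and 30.3 kcal/mol for the 4-pyridyl member; the 4-pyridyl member's is the lower by 5.3 kcal/mol. The barriers move by -1.8 kcal/mol for the 1,3-dioxolan-2-yl member and by -1.3 kcal/mol for the 4-pyridyl member between electronic energy and free energy; with its sign, as the 4-pyridyl member's barrier less the 1,3-dioxolan-2-yl member's, the gap reads -5.8 kcal/mol and then -5.3 kcal/mol: a move of 0.5 kcal/mol. For the 399 pairs counted in this class, which 336 reactions make up, the same change of the kind of energy moves a barrier by 1.6 kcal/mol in the median and a pair's gap by 0.3 kcal/mol, sizes without sign; eight of ten gaps move by 0.7 kcal/mol or less; of the 266 pairs whose gap is called in electronic energy, the order in free energy is the same in 251, the reverse in none and too close to call in 15; the count takes in this pair too. For a further pair of this class, the gap in free energy is usually found within 0.7 kcal/mol of the gap in electronic energy; a barrier by itself moves by 1.6 kcal/mol in the median, at least twice as far as a gap (0.3 kcal/mol); what is counted is what the change of the kind of energy does to a pair's gap, not the error of the harmonic treatment. This pair's gap moves by 0.5 kcal/mol, within the allowance of 0.7 kcal/mol; the order of the two holds, with the 4-pyridyl member the lower in electronic energy as in free energy.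

How often such an estimate holds was counted on some computed cases of the class; for further cases it may hold less often.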